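`CC(=O)[CH:6]=[N+:9]=[N-:3].CO[C:5](C)=[CH2:4]`

Two new bonds have to be made, C6-C4 and N3-C5, and in the same step C6-N9 drops to a single bond and C4-C5 drops to a single bond. The whole change is drawn as `CC(=O)[CH:6]=[N+:9]=[N-:3].CO[C:5](C)=[CH2:4]>>CO[C@@:5]1(C)[N:3]=[N:9][C@H:6](C(C)=O)[CH2:4]1`.

One molecule, `CC(=O)[CH:6]=[N+:9]=[N-:3]`, is a methyl ketone with a diazo group on the carbon next to its carbonyl. That carbon, C6, holds one hydrogen and the acetyl group, and it is doubly bonded to the central nitrogen N9, which bears the formal positive charge. N9 is doubly bonded to the terminal nitrogen N3, which bears the formal negative charge. The acetyl group stands directly on C6, and none of its own bonds is among those that change.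

The other molecule, `CO[C:5](C)=[CH2:4]`, is an enol ether. C4 and C5 are the two carbons of its double bond. C4 is a methylene end with two hydrogens and no further group. C5 holds two groups, a methoxy group attached through its oxygen and a methyl group, and it carries no hydrogen.

At the transition state the reacting atoms form a ring of five atoms, and the carbonyl of the acetyl group is turned s-trans to the reacting C6-N9 double bond.

The product, `CO[C@@:5]1(C)[N:3]=[N:9][C@H:6](C(C)=O)[CH2:4]1`, is a neutral five-membered ring with two neighbouring nitrogens, N3 and N9, drawn with a double bond between them, as they are in the diazo group. Read around the ring, the atoms run C5, N3, N9, C6, C4 and back to C5. The methoxy and methyl groups both stay on C5, which is now bonded to N3 and C4. The acetyl group and the hydrogen stay on C6, which is now bonded to N9 and C4. C4 is the ring methylene between these two substituted carbons. C5 and C6 are both drawn as stereocentres.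

For this reaction's class there is a card, counted over 55 reactions that we computed ourselves; as drawn, each is a 1,3-dipolar cycloaddition of a diazo compound to an alkene, and each has a path that joins its two ends; all of them are computed here along the path that bonds the substituted carbon of the alkene to the nitrogen end of the dipole, pair a diazo compound with a 1,1-disubstituted alkene, and vary in the group on the diazo carbon and in the second group on the carbon that bears a methyl group. Energies are electronic energies at ωB97M-V/def2-TZVP//B3LYP-D3(BJ)/def2-SVP in the gas phase; a barrier counts from the separated molecules. The card's barriers have a median of 16.9 kcal/mol; eight of ten lie between 11.4 kcal/mol and 22.4 kcal/mol. With each member left out in turn, the median of the others misses its barrier by 3.8 kcal/mol on the mean and comes within two kcal/mol for 31% of them. The card's estimate for this reaction, made without it, comes to 16.7 kcal/mol. Its calculated barrier is 25.5 kcal/mol. That lies over the upper end of the span of the card's middle eight tenths. The estimate missed by 8.8 kcal/mol, too low; that is larger than the card's mean error of 3.8 kcal/mol. At the saddle point, C6-C4: between 2.11 Å and 2.24 Å in eight of ten of the card's reactions, 2.20 Å by the card's estimate, 2.19 Å in the calculation; N3-C5: between 2.21 Å and 2.47 Å in eight of ten of the card's reactions, 2.33 Å by the card's estimate, 2.29 Å in the calculation. The saddle point is early, judged by how far the bond changes have come.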